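I start with the bonds, and I write the step down as drawn: `CC(C)/[CH:7]=[S+:2]/[O-:8].CCC[C:5]#[C:9]C>>CCC[C:5]1=[C:9](C)[O:8][S:2][C@@H:7]1C(C)C`. Two bonds form: C7-C5 and O8-C9. C7-S2 drops to a single bond. C5-C9 goes from a triple bond to a double bond.

I check the ends. C7 carries the isopropyl group and one hydrogen. S2 stands between C7 and O8, with a formal positive charge on S2 and a formal negative charge on O8. C5 carries the propyl chain, and C9 carries the methyl group. So C7 bonds to the carbon with the propyl chain, and O8 bonds to the carbon with the methyl group. Reading round the product, I count C5, C9, O8, S2 and C7: a ring of five atoms.

The step drawn here, read from left to right, is a 1,3-dipolar cycloaddition of a sulfine (a thiocarbonyl oxide) to an alkyne.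

That settles what changes. It leaves the height open. How high is the saddle point above its start? Does one saddle point carry one number or several? What happens to that number when I change the kind of energy, or the level?

I fix my convention now: unless something else is named, an energy here is an electronic energy at ωB97M-V/def2-TZVP on geometries from B3LYP-D3(BJ)/def2-SVP in the gas phase, and a barrier is counted from the complex of the two partners. On that footing the calculation gives a barrier in electronic energy above the complex of the two partners at ωB97M-V/def2-TZVP//B3LYP-D3(BJ)/def2-SVP in the gas phase that comes to 27.0 kcal/mol. I take that as my reference.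

Now I walk through the kinds of energy, one at a time. Zero-point energy is the vibrational energy that a molecule keeps even in its lowest state. I take it in and reach a barrier in electronic energy with zero-point energy above the complex of the two partners at ωB97M-V/def2-TZVP//B3LYP-D3(BJ)/def2-SVP in the gas phase that comes to 27.3 kcal/mol. Enthalpy is next, and for it I write down a barrier in enthalpy above the complex of the two partners at ωB97M-V/def2-TZVP//B3LYP-D3(BJ)/def2-SVP in the gas phase that comes to 26.2 kcal/mol. Then comes free energy, with a barrier in free energy (harmonic, 1 atm) above the complex of the two partners at ωB97M-V/def2-TZVP//B3LYP-D3(BJ)/def2-SVP in the gas phase that comes to 30.8 kcal/mol as the entry. I stay with free energy and turn to the low modes. Their treatment brings me to a barrier in free energy (low modes after Grimme, 1 atm) above the complex of the two partners at ωB97M-V/def2-TZVP//B3LYP-D3(BJ)/def2-SVP in the gas phase that comes to 29.2 kcal/mol. The standard state is the last switch. For the harmonic treatment I note a barrier in free energy (harmonic, 1 M) above the complex of the two partners at ωB97M-V/def2-TZVP//B3LYP-D3(BJ)/def2-SVP in the gas phase that comes to 30.8 kcal/mol. For the low modes I note a barrier in free energy (low modes after Grimme, 1 M) above the complex of the two partners at ωB97M-V/def2-TZVP//B3LYP-D3(BJ)/def2-SVP in the gas phase that comes to 29.2 kcal/mol.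

I leave the kinds of energy now and return to the bare electronic energy. The geometries stay fixed, and only the level changes. Keeping the structures of the saddle point and of the minima on both sides as B3LYP-D3(BJ)/def2-SVP gave them, the barrier in electronic energy above the complex of the two partners in the gas phase is 20.1 kcal/mol at B3LYP-D3(BJ)/def2-SVP, 22.7 kcal/mol at M06-2X/6-311+G(d,p), 28.9 kcal/mol at ωB97X-D/def2-TZVP and 27.0 kcal/mol at ωB97M-V/def2-TZVP.

I set the other levels against the level of the geometries, one at a time. I begin with one of them: in electronic energy in the gas phase, the change from B3LYP-D3(BJ)/def2-SVP to M06-2X/6-311+G(d,p)//B3LYP-D3(BJ)/def2-SVP raises the barrier, counted from the complex of the two partners, by 2.6 kcal/mol. Then comes another: in electronic energy in the gas phase, the change from B3LYP-D3(BJ)/def2-SVP to ωB97X-D/def2-TZVP//B3LYP-D3(BJ)/def2-SVP raises the barrier, counted from the complex of the two partners, by 8.9 kcal/mol.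

That leaves where the step leads, the closed ring. The step has a -53.4 kcal/mol reaction energy in electronic energy between the minima at the two ends of the path at B3LYP-D3(BJ)/def2-SVP in the gas phase. It also has a -45.1 kcal/mol reaction energy in electronic energy between the minima at the two ends of the path at ωB97M-V/def2-TZVP//B3LYP-D3(BJ)/def2-SVP in the gas phase.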